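Which bonds have to be made and broken in `C1CC1[N+:3](=[CH2:9])[O-:8].C[N:2]=[CH2:1]>>C[N:2]1[O:8][N:3](C2CC2)[CH2:9][CH2:1]1`? Two form, C9-C1 and O8-N2, and none breaks. The step drawn here, read from left to right, is a 1,3-dipolar cycloaddition of a nitrone to an imine. This way round is one of two ways in which these two partners could add; calculation alone does not settle which way such partners take in an experiment. What are the two molecules? The nitrone has a cyclopropyl group on its middle atom N3, which bears the positive charge; N3 also holds O8, which bears the negative charge, and is double-bonded to the methylene end C9. The imine has a methyl group on N2 and is double-bonded there to its methylene end C1. And the double bonds? C9-N3 drops to a single bond, and C1-N2 drops to a single bond. What does the product have that is new? It is a saturated ring, neutral at every atom, in which O8 links N2 and N3 and the methylene carbons C9 and C1 are joined. Both barriers count from the separated molecules, at B3LYP-D3(BJ)/def2-SVP, with geometries and harmonic frequencies of that level, as ideal gases at 298.15 K and 1 atm each; in this class two molecules meet at the saddle point. The path computed for this step runs through the endo saddle point, though the exo one is lower in energy. A Gibbs free energy of activation adds to the electronic barrier the changes in zero-point energy, thermal enthalpy and, times minus the temperature, entropy. In electronic energy the barrier is 21.3 kcal/mol, in free energy 35.2 kcal/mol: this step's correction comes to +13.9 kcal/mol. The entropy term alone comes to +13.0 kcal/mol: at the saddle point two molecules move as one unit, and free motion has turned into vibration. Among 65 steps of this class the correction runs from +14.4 kcal/mol to +15.8 kcal/mol in four cases of five, with +15.0 kcal/mol as its median; the step told here lies under that range. On a further step of the class add 15.0 kcal/mol to the electronic barrier and keep a margin of 0.8 kcal/mol: that held in at least four of five counted steps. Applied here the rule yields 36.3 kcal/mol, the calculation 35.2 kcal/mol; that leaves 1.1 kcal/mol, which is outside the margin.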